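The forecaster could see the structures of the two reacting molecules, the bonds that change, the level of theory, the medium and what was asked. It could see no number of the calculation. The step before it was `C[N+:7](=[CH2:8])[N-:2]C(=O)C(F)(F)F.C/[CH:4]=[CH:6]\[N+](=O)[O-]>>C[N:7]1[CH2:8][C@@H:4](C)[C@@H:6]([N+](=O)[O-])[N:2]1C(=O)C(F)(F)F`.

As drawn, from left to right, this step is a 1,3-dipolar cycloaddition of an azomethine imine to an alkene.

Partner A is `[CH2:8]=[N+:7](C)[N-:2]C(=O)C(F)(F)F`, which bears N2, N7 and C8, and partner B is `C/[CH:4]=[CH:6]\[N+](=O)[O-]`, which bears C4 and C6. In partner A, N7 carries a methyl group and a double bond to the methylene carbon C8, and it is bonded to N2, which bears the formal negative charge and the trifluoroacetyl group. In partner B, C4 bears a methyl group, C6 bears the nitro group, and a double bond joins the two. Two bonds form, C8-C4 and N2-C6. C8-N7 and C4-C6 each drop to a single bond. The product as drawn is a five-membered ring with two nitrogen atoms side by side.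

Which bond should run ahead? The forecaster reasoned that the nitro group would leave C4 as the site for a nucleophile's attack. It reasoned that the trifluoroacetyl group would drain N2, and it mistook C8 for the nucleophilic end of partner A, which in an azomethine imine is the terminal nitrogen, here N2. It expected C8-C4 to be the shorter of the two forming bonds at the transition state, with N2-C6 noticeably longer.

How high should the climb be? The forecaster judged the nitroalkene a strong electrophile. Carrying over its mistake about C8, it reasoned that partner A would keep a nucleophilic carbon end despite the trifluoroacetyl group. From these two points it inferred a figure for the barrier above the complex of the two partners.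

Where on the path should the transition state lie? The forecaster expected it early, with one bond still long and the other only partly formed.

Now the forming bonds at the saddle point. The optimised structure has C8-C4 measuring 2.08 Å at the transition state. The forecast of 2.15 Å for C8-C4 came out 0.07 Å too long, which counts as a hit. The other forming bond shows N2-C6 measuring 2.34 Å. The forecast of 2.55 Å for N2-C6 came out 0.21 Å too long. For scale, the path ends with C8-C4 measuring 1.54 Å at the product end of the path and N2-C6 measuring 1.43 Å.

By bond order is meant the Wiberg bond order in the IAO basis, by charge the IAO charge, at B3LYP-D3(BJ)/def2-SVP. How far have the bonds come? The saddle point carries C8-C4 with a bond order of 0.42 at the transition state and N2-C6 with a bond order of 0.24. The two bonds drawn double in the reactants appear as C8-N7 with a bond order of 1.36 and C4-C6 with a bond order of 1.46. C8-C4 has covered 43% of the way to its product bond order, and N2-C6 has covered 24% of the way to its product bond order. The two forming bonds have made 34% of their change in bond order on average. The blind forecast that the transition state would be early holds: the transition state is early.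

The orbitals of the two partners come next. Partner A offers the HOMO of partner A at -6.8 eV at B3LYP-D3(BJ)/def2-SVP, and partner B offers the LUMO of partner B at -2.5 eV at B3LYP-D3(BJ)/def2-SVP. The gap from the HOMO of partner B to the LUMO of partner A at B3LYP-D3(BJ)/def2-SVP, 5.6 eV, is larger than the gap from the HOMO of partner A to the LUMO of partner B at B3LYP-D3(BJ)/def2-SVP, 4.3 eV.

What has happened to the charge by this point? Partner A has given up 0.04 e of charge at the transition state, and partner B has taken up 0.04 e of charge at the transition state. Atom by atom, the path leads from a charge of -0.41 e on N2 at the reactant end of the path to a charge of -0.29 e on N2 at the transition state. Likewise it leads from a charge of -0.04 e on C4 at the reactant end of the path to a charge of -0.13 e on C4 at the transition state.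

What remains is the energy. The setting, unless another is named: electronic energy, ωB97M-V/def2-TZVP//B3LYP-D3(BJ)/def2-SVP, the gas phase, with a barrier measured from the complex of the two partners. This step's numbers are for its exo transition state, which lies above the endo one. The path has a single stage. Over the whole path the calculation gives a reaction energy that comes to -36.8 kcal/mol in electronic energy between the minima at the two ends of the path at ωB97M-V/def2-TZVP//B3LYP-D3(BJ)/def2-SVP in the gas phase. The climb comes out as a barrier of 20.7 kcal/mol in electronic energy above the complex of the two partners at ωB97M-V/def2-TZVP//B3LYP-D3(BJ)/def2-SVP in the gas phase. The blind forecast of 13.0 kcal/mol for the barrier in electronic energy above the complex of the two partners at ωB97M-V/def2-TZVP//B3LYP-D3(BJ)/def2-SVP in the gas phase came out 7.7 kcal/mol too low.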